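`C[C@H:2]1[CH:3]=[CH:4][CH2:7][N:6]=[N:5]1>>C/[CH:2]=[CH:3]/[CH:4]=[CH2:7].[N:6]#[N:5]`

`c1cc([C@@H:2]2[CH:3]=[CH:4][CH2:7][N:6]=[N:5]2)ccn1>>c1cc(/[CH:2]=[CH:3]/[CH:4]=[CH2:7])ccn1.[N:5]#[N:6]`

The two reactions shown share their class: either one, taken from left to right as drawn, is a retro-Diels-Alder loss of dinitrogen from a 3,6-dihydropyridazine to a diene.

The single change between the two structures is the group on C2: a methyl group in the methyl member, and in the 4-pyridyl member a 4-pyridyl group, joined through the ring carbon opposite its nitrogen. The left-hand side of each reaction is one molecule, a six-membered ring with two adjacent nitrogen atoms. Its ring atoms, in sequence, are C2, C3, C4, C7, N6 and N5, with double bonds at C3-C4 and N6-N5. The right-hand side holds two molecules: dinitrogen, made of N5 and N6, and an open-chain diene with the carbon chain C2, C3, C4, C7. In both reactions the bonds C2-N5 and C7-N6 break. C3-C4 drops to a single bond, C2-C3 and C4-C7 rise to double bonds, and N6-N5 rises to a triple bond. On the left-hand side the group stands on C2, the ring carbon bonded to N5, and so on an atom whose bonds change; on the right-hand side it stands on C2 again, the end of the diene opposite C7.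

The level B3LYP-D3(BJ)/def2-SVP and the gas phase are common to the four reaction energies; a difference of 1.0 kcal/mol or less is too close to call; above that, the lower reaction energy is the more negative or less positive one; one definition serves both members: right-hand side less left-hand side, taken between the separate, relaxed molecules of the two sides; the structures of reactants and products were optimised once, at B3LYP-D3(BJ)/def2-SVP, and their harmonic frequencies come from that level too; each free energy is that of ideal gases at 1 atm and 298.15 K; both reactions split one molecule into two; the entropy gained with the new free motion enters only the free energy, with a minus sign.

In electronic energy, -33.0 kcal/mol is computed as the reaction energy of the methyl member, -37.9 kcal/mol as that of the 4-pyridyl member; the 4-pyridyl member's reaction energy is the lower of the two, by 4.9 kcal/mol.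

In free energy the reaction energy of the methyl member is -48.1 kcal/mol and that of the 4-pyridyl member -52.2 kcal/mol: the 4-pyridyl member is lower in reaction energy by 4.1 kcal/mol.

Run the 4-pyridyl member's reaction forwards and the methyl member's backwards, on paper: the energy of that exchange is the 4-pyridyl member's reaction energy less the methyl member's.

As the kind of energy changes, the methyl member's reaction energy shifts by -15.1 kcal/mol, the 4-pyridyl member's by -14.3 kcal/mol: the difference goes from -4.9 kcal/mol to -4.1 kcal/mol, a change of 0.8 kcal/mol.

The count for this class covers 315 pairs built from 253 reactions: the median shift of a reaction energy is 14.8 kcal/mol in size, the median change of a difference 0.4 kcal/mol; eight in ten differences change by 0.8 kcal/mol or less; for the 240 pairs that can be ranked in electronic energy, the ranking in free energy is the same in 216, reversed in none and too close to call in 24; this pair is part of that count.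

If the pair is a new one of this class, the difference in free energy can be put equal to the one in electronic energy, a rule that is off by 0.8 kcal/mol or less eight times out of ten; of the 240 ranked pairs the ranking survives in 216; one reaction energy alone shifts by 14.8 kcal/mol in the median, at least double the 0.4 kcal/mol of a difference; the counts compare one setting with the other and give no verdict on the harmonic treatment.

Held against that rule, this pair's difference changes by 0.8 kcal/mol, within the rule's 0.8 kcal/mol; the ranking is the same both times: the 4-pyridyl member lies lower in electronic energy and in free energy.

How often such an estimate holds was counted on some computed cases of the class; for further cases it may hold less often.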